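How close can a reading of the structures alone come to this step?

Let us begin with what the forecaster had in front of it. It could see the structures, the bonds that change, the level and the medium; it could see no number of the calculation. You can read the same drawing yourself. Partner A is `C[CH2:8][O:5]C`, which bears O5 and C8, and partner B is `N[C:6](N)=[C:1](N)N`, which bears C1 and C6. C8-C6 forms, O5-C1 forms, C8-O5 breaks and C1-C6 drops to a single bond. C1 and C6 each carry two amino groups, and the reacting atoms C8, C6, C1 and O5 make a ring of four atoms at the transition state.

The forecaster reasoned that the four amino groups would make the double bond rich in electrons. It expected C6 to act as a nucleophile toward C8 in what it mistook for a backside displacement of the ether oxygen; the ring of four atoms allows only frontside attack. It thought that the amino groups on C1 would stabilise the positive charge developing there. The forecaster judged the ether a poor leaving group and C8 only a modest electrophile. It assumed that with no medium to stabilise separated charge the barrier should stay in the range of thermally forbidden four-centre additions, somewhat lowered by the amino groups. The forecaster expected a displacement-type distance for C8-C6, and it expected O5-C1 to trail as the longer of the two. The forecaster reasoned that bond making and bond breaking would both be incomplete, so it concluded that the transition state would be central.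

Now let us turn to the calculation, and settle first how its energies are counted. Energies are given in electronic energy at ωB97M-V/def2-TZVP//B3LYP-D3(BJ)/def2-SVP in the gas phase, unless something else is named, and a barrier is counted from the separated molecules. Here is the climb itself, at three levels. Keeping the structures of the saddle point and of the minima on both sides as B3LYP-D3(BJ)/def2-SVP gave them, the barrier in electronic energy above the separated molecules in the gas phase is 79.5 kcal/mol at B3LYP-D3(BJ)/def2-SVP, 91.9 kcal/mol at M06-2X/def2-TZVP and 87.8 kcal/mol at ωB97M-V/def2-TZVP. The blind forecast of 50.0 kcal/mol for the barrier in electronic energy above the separated molecules at ωB97M-V/def2-TZVP//B3LYP-D3(BJ)/def2-SVP in the gas phase came out 37.8 kcal/mol too low.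

Where does that energy go? The electronic distortion energy of partner B at B3LYP-D3(BJ)/def2-SVP in the gas phase, 17.1 kcal/mol, is smaller than that of partner A, 78.4 kcal/mol. Against that cost stands an electronic interaction energy of -15.9 kcal/mol between the two distorted partners at the transition state at B3LYP-D3(BJ)/def2-SVP in the gas phase. On the orbital side, the gap from the HOMO of partner A to the LUMO of partner B at B3LYP-D3(BJ)/def2-SVP, 8.1 eV, is larger than the gap from the HOMO of partner B to the LUMO of partner A at B3LYP-D3(BJ)/def2-SVP, 6.2 eV.

The saddle point itself is a true one, with a single imaginary frequency of 591i cm-1. In that motion, of the stretching of the three forming and breaking bonds in the imaginary mode, C8-C6 makes up 56%.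

Next we can read the bonds in turn. Take the carbon-carbon bond that forms. The computed path has C8-C6 at 1.55 Å at the product end of the path and C8-C6 at 2.25 Å at the transition state. The forecast of 2.15 Å for C8-C6 came out 0.10 Å too short, which counts as a hit.

Now take the oxygen-carbon bond that forms. Here the optimised structures have O5-C1 at 1.44 Å at the product end of the path and O5-C1 at 2.11 Å at the transition state. The forecast of 2.30 Å for O5-C1 came out 0.19 Å too long. The guess that O5-C1 would be longer than C8-C6 at the transition state did not hold.

The ether's carbon-oxygen bond is the one that breaks. Along the path we find C8-O5 at 1.41 Å at the reactant end of the path and C8-O5 at 2.06 Å at the transition state.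

For the look of the transition state we need one more measure. By bond order is meant the Wiberg bond order in the IAO basis, by charge the IAO charge, at B3LYP-D3(BJ)/def2-SVP. The old double bond has a bond order of 1.21 for C1-C6 at the transition state. How far has each of the other three bonds come? C8-C6 stands at 45% of its change in bond order, O5-C1 stands at 26% of its change in bond order and C8-O5 stands at 61% of its change in bond order. C8-O5 is further along than O5-C1 at the transition state. On average the three forming and breaking bonds stand at 44% of their change in bond order at the transition state. The blind forecast that the transition state would be central holds: the transition state is central.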